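The forecaster's first thought on seeing the structures `C[N:6]1C[CH:4]1[OH:2]` and `[H]/[N:3]=[N:1]/[H]` was that the hydroxyl-bearing three-membered ring would be opened by the diazene. As drawn, the product `C[N:6](C[CH:4]=[O:2])[NH:1][NH2:3]` requires four bonds to change hands. N6-N1 forms and N6-C4 breaks, while N3-H2 forms and O2-H2 breaks. The reacting atoms N6, C4, O2, H2, N3 and N1 make up a ring of six atoms at the transition state. In the product C4 and O2 stand as an aldehyde group, and N1 and N3 are drawn with a single bond between them.

The forecaster expected the product to lie below the reactants. It reasoned that the opening of the small ring, the new carbon-oxygen double bond and the loss of a weak nitrogen-nitrogen double bond would all help. Against this, the forecaster thought that the transition state would be demanding in its geometry. It reasoned that N1 would have to approach N6 from the side opposite the breaking bond, and that the proton would have to span a long gap from O2 to N3. The forecaster assumed that N6-C4 would have to be largely broken before the carbonyl group could lend any stabilisation. In the forecaster's view the methyl group on N6 would do little for a developing positive charge there. The hydroxyl oxygen was thought to be the only helper of the cleavage, through its lone pairs. From this the forecaster concluded that the barrier should be high in spite of the favourable reaction energy. For the geometry, it expected N6-C4 to be well stretched at the transition state, and it expected the proton to be only partly removed from O2. The forecaster judged that the transition state would be central between the two sides.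

The energies are electronic energies at B3LYP-D3/TZVP in the gas phase, each side as the set optimised it, each molecule on its own: the energies and the saddle point come from the RGD1 data set, which assigned the saddle point to this reaction with a trained classifier and reports no path followed from it at a DFT level. Ours are the bond orders (Wiberg, IAO basis) and the IAO charges, at B3LYP-D3(BJ)/def2-SVP on the set's geometries.

The ring bond is the natural place to begin with the computed geometry. The saddle point has N6-C4 measuring 1.58 Å at the transition state, and the forecast of 2.05 Å for N6-C4 was 0.47 Å too long. In terms of bond order, N6-C4 stands at 28% of its change in bond order. The partner of this bond at N6 is the new nitrogen-nitrogen contact, for which the optimised structure shows N6-N1 measuring 2.06 Å; here N6-N1 stands at 42% of its change in bond order.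

The proton is the other matter. The saddle point geometry places O2-H2 measuring 1.50 Å. On that length: the forecast of 1.20 Å for O2-H2 was 0.30 Å too short. The receiving nitrogen is found with N3-H2 measuring 1.11 Å, and O2-H2 and N3-H2 are about equally far along at the transition state. Set against the bonds at N6, at the transition state, N6-C4 is less advanced than O2-H2, and at the transition state, N3-H2 is further along than N6-N1. The two bonds that only change their order are described by a C4-O2 bond order of 1.28 at the transition state and an N1-N3 bond order of 1.54.

What these shares say about the position of the saddle point can be put in one figure: on average the four forming and breaking bonds stand at 55% of their change in bond order. The blind forecast that the transition state would be central holds: the transition state is central.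

The energies remain. The calculation finds a -28.9 kcal/mol reaction energy. For the back reaction this goes with a 39.6 kcal/mol reverse barrier above the product. In the forward direction the data set has a barrier above the separate reactants that comes to 10.7 kcal/mol; the blind forecast of 38.0 kcal/mol for the barrier was 27.3 kcal/mol too high. A second calculation, at the more reliable ωB97M-V/def2-TZVP//B3LYP-D3(BJ)/def2-SVP and with each molecule at its lowest located minimum, gives this step a forward barrier of 27.9 kcal/mol.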